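Look at the two alkenes as drawn. `N/[CH:2]=[CH:4]\N` and `C/[CH:4]=[CH:2]\N` each have an amino group on C2, and each meets the carbonyl partner `N[C:5](=[O:3])O`. The one change is the group on C4: an amino group in the amino member, a methyl group in the methyl member. C5-C4 forms and O3-C2 forms, while C2-C4 drops to a single bond and C5-O3 drops to a single bond. The product is a four-membered ring. The changed group therefore sits directly on an atom that gains a bond.

The forecaster reasoned that the barrier would depend mostly on how nucleophilic C4 would be. The forecaster thought that a nitrogen lone pair on C4 would raise the alkene's occupied orbital more than a methyl group would. The forecaster expected the second amino group to help organise the approach of the carbonyl partner. Against this, an amino group on C4 should pull electrons inductively. The forecaster judged that the gains would outweigh that penalty. The forecaster expected the amino member to have the lower barrier. The forecaster guessed the size of the gap between the two barriers as well.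

Unless something else is named, an energy here is an electronic energy at ωB97M-V/def2-TZVP on geometries from B3LYP-D3(BJ)/def2-SVP in the gas phase, and a barrier is counted from the complex of the two partners. As to the two members, the blind forecast that the amino member would have the lower barrier does not hold: the barrier in electronic energy above the complex of the two partners at ωB97M-V/def2-TZVP//B3LYP-D3(BJ)/def2-SVP in the gas phase for the amino member, 51.2 kcal/mol, is higher than that for the methyl member, 49.6 kcal/mol. The blind forecast of 2.0 kcal/mol for the gap by which the amino member would lie below the other, both barriers taken in electronic energy above the complex of the two partners at ωB97M-V/def2-TZVP//B3LYP-D3(BJ)/def2-SVP in the gas phase, came out 3.6 kcal/mol too large. With the amino group on C4, the barrier in electronic energy above the complex of the two partners at ωB97M-V/def2-TZVP//B3LYP-D3(BJ)/def2-SVP in the gas phase of the amino member lies 1.6 kcal/mol above that of the methyl member.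

Now the transition state, where the reacting atoms form a ring of four atoms. The changed group sits on C4, and the bond to look at now is the one from C4 to C5. C4-C5 at the transition state of the methyl member, 1.69 Å, and C5-C4 at the transition state of the amino member, 1.68 Å, are about the same. At the oxygen end of the ring, O3-C2 at the transition state of the amino member, 2.40 Å, is longer than C2-O3 at the transition state of the methyl member, 2.36 Å.

How far have the two bonds come? The bond orders are of Wiberg's kind, in the IAO basis, at B3LYP-D3(BJ)/def2-SVP. The mean share of their change in bond order that the two forming bonds have made at the transition state of the methyl member, 45%, and that at the transition state of the amino member, 44%, are about the same. C5-C4 is further along than O3-C2 at the transition state of the amino member, and at the transition state of the methyl member, C2-O3 is less advanced than C4-C5. How evenly do the two bonds change? The synchronicity at the transition state of the amino member, 0.24, is smaller than that at the transition state of the methyl member, 0.35. The transition state is central in both members.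

The path ends at the ring product, and the reaction energy in electronic energy between the minima at the two ends of the path at ωB97M-V/def2-TZVP//B3LYP-D3(BJ)/def2-SVP in the gas phase for the amino member, 23.4 kcal/mol, is higher than that for the methyl member, 20.3 kcal/mol.

The method behind the geometries gives a barrier for the amino member of 58.7 kcal/mol in electronic energy above the complex of the two partners at B3LYP-D3(BJ)/def2-SVP in the gas phase. Beside it stands a barrier for the methyl member of 55.5 kcal/mol in electronic energy above the complex of the two partners at B3LYP-D3(BJ)/def2-SVP in the gas phase.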